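The forecaster had the drawn structures, the list of bonds that change, and the method to be used. It had no geometry of the saddle point and no energy. The starting material is `C[C:7](C)(N[C:3](N)=[O:6])[C:4](=O)O`, an open chain in which C7 carries two methyl groups, a nitrogen and the acid carbon C4. That nitrogen leads on to C3, which is double-bonded to O6 and also bears an amino group. The product is `C[C:7]1(C)N[C@:3]1(N)[O:6][C:4](=O)O`. To get there, C7-C4 breaks, C7-C3 forms, and C4-O6 forms. C7, the nitrogen and C3 then make up a ring of three atoms. The acid group ends up hanging from O6, and C3-O6 drops to a single bond.

The forecaster reasoned that everything in these drawings speaks against an easy passage. It argued that C7-C4 should be hard to break, on the mistaken premise that nothing next to it would steady a radical or a cation; in fact the nitrogen and the two methyl groups would steady either one at C7. The forecaster thought that C3 would give up its carbonyl character when it becomes a carbon with four single bonds. It reasoned that the small ring with four substituents would cost energy as well. The forecaster concluded that the product should lie much above the starting material, so that the transition state should look like the product. It therefore expected a very high barrier. It pictured C7-C3 as already fairly short at the top, and it expected C7-C4 to be considerably stretched there.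

Now to the optimised saddle point, where the reacting atoms C7, C3, O6 and C4 make a ring of four. The bond that closes the small ring comes out with a C7-C3 distance of 2.14 Å at the transition state, against a C7-C3 distance of 1.50 Å at the product end of the path. On that distance, the blind forecast of 1.95 Å for C7-C3 at the transition state came out 0.19 Å too short. The old carbon-carbon bond starts from a C7-C4 distance of 1.54 Å at the reactant end of the path, and at the top of the path the structure has a C7-C4 distance of 2.61 Å at the transition state. The forecast of 2.15 Å for C7-C4 came out 0.46 Å too short. The third bond, the one that ties the acid carbon to the oxygen, shows a C4-O6 distance of 1.38 Å, and it ends with a C4-O6 distance of 1.33 Å at the product end of the path.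

How far has each bond come? A word on definitions: bond orders are Wiberg bond orders in the IAO basis and charges are IAO charges, at B3LYP-D3(BJ)/def2-SVP. By that count, C7-C4 has covered 91% of the way to its product bond order at the transition state, and C4-O6 has covered 86% of the way to its product bond order. For the ring-closing bond, C7-C3 has covered 36% of the way to its product bond order. As a whole, on average the three forming and breaking bonds stand at 71% of their change in bond order. Regarding the place of the saddle point along the path, the blind forecast that the transition state would be late holds: this is a late transition state.

The motion across the top has a single imaginary frequency of 261i cm-1, and C7-C4 makes up 74% of the stretching of the three forming and breaking bonds in the imaginary mode. The charges tell where the electrons go while the acid group moves over. C7 goes from a charge of 0.11 e on C7 at the reactant end of the path to a charge of -0.08 e on C7 at the transition state. C4 goes from a charge of 0.53 e on C4 at the reactant end of the path to a charge of 0.66 e on C4 at the transition state.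

That leaves the energies, and the convention comes with them: barriers are counted from the minimum at the reactant end of the path; unless something else is named they are given in electronic energy, in the gas phase, at ωB97M-V/def2-TZVP//B3LYP-D3(BJ)/def2-SVP. From end to end the calculation finds a 38.7 kcal/mol reaction energy in electronic energy between the minima at the two ends of the path at ωB97M-V/def2-TZVP//B3LYP-D3(BJ)/def2-SVP in the gas phase. The climb to the saddle point is a barrier in electronic energy above the minimum at the reactant end of the path at ωB97M-V/def2-TZVP//B3LYP-D3(BJ)/def2-SVP in the gas phase that comes to 94.8 kcal/mol. As to its height, the blind forecast of 85.0 kcal/mol for the barrier in electronic energy above the minimum at the reactant end of the path at ωB97M-V/def2-TZVP//B3LYP-D3(BJ)/def2-SVP in the gas phase came out 9.8 kcal/mol too low.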